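The nitrone `c1ccc([N+:7](=[CH2:3])[O-:9])cc1` has a methylene end at C3 and an oxygen end at O9, and both are bonded to N7, which carries the phenyl group. One alkene partner is `O=[N+]([O-])[CH:1]=[CH2:8]`, with the nitro group on C1 and a bare methylene end at C8. The other is `C[CH:1]=[CH2:8]`, with the methyl group on C1 and the same methylene end at C8. The one change therefore sits directly on an atom that gains a bond. For the nitro member the reaction as drawn is `c1ccc([N+:7](=[CH2:3])[O-:9])cc1.O=[N+]([O-])[CH:1]=[CH2:8]>>O=[N+]([O-])[C@H:1]1[CH2:3][N:7](c2ccccc2)[O:9][CH2:8]1`. C3-C1 forms and O9-C8 forms, and a ring of five atoms closes with N7 inside it. C3-N7 drops to a single bond, and C1-C8 drops to a single bond.

From the structures the forecaster reasoned that a nitro group on C1 would pull electron density out of the alkene and lower its empty orbital. It reasoned that the filled orbital of the dipole would then interact strongly with that empty orbital. A methyl group was thought to be a weak donor that would give the alkene little polarization. The forecaster expected the nitro member to have the lower barrier; it also guessed a figure for the gap between the two.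

Here the level is ωB97M-V/def2-TZVP//B3LYP-D3(BJ)/def2-SVP in the gas phase, energies are told in electronic energy and a barrier is measured from the separated molecules, save where something else is named. The blind forecast that the nitro member would have the lower barrier holds: the barrier in electronic energy above the separated molecules at ωB97M-V/def2-TZVP//B3LYP-D3(BJ)/def2-SVP in the gas phase for the nitro member, 2.7 kcal/mol, is lower than that for the methyl member, 11.3 kcal/mol. On the size of the gap, the blind forecast of 5.0 kcal/mol for the gap by which the nitro member would lie below the other, both barriers taken in electronic energy above the separated molecules at ωB97M-V/def2-TZVP//B3LYP-D3(BJ)/def2-SVP in the gas phase, came out 3.6 kcal/mol too small. In the calculation, the barrier in electronic energy above the separated molecules at ωB97M-V/def2-TZVP//B3LYP-D3(BJ)/def2-SVP in the gas phase of the nitro member lies 8.6 kcal/mol below that of the methyl member.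

The transition states of both members are endo, with five reacting atoms in the ring. Bond orders are Wiberg bond orders in the IAO basis, at B3LYP-D3(BJ)/def2-SVP. The transition state is early in both members. The changed group stands on C1. The bond to ask about next is C3-C1. Here the share of its change in bond order that C3-C1 has made at the transition state of the methyl member, 39%, is larger than that at the transition state of the nitro member, 30%. The new bond at the other alkene carbon is O9-C8, and for this bond the share of its change in bond order that O9-C8 has made at the transition state of the nitro member, 40%, is larger than that at the transition state of the methyl member, 32%. Over both forming bonds, the mean share of their change in bond order that the two forming bonds have made at the transition state of the methyl member, 35%, and that at the transition state of the nitro member, 35%, are about the same. For how evenly the two bonds change, the optimised structures have a synchronicity of 0.86 at the transition state of the nitro member and a synchronicity of 0.91 at the transition state of the methyl member.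

The step ends in a ring such as `O=[N+]([O-])[C@@H]1CON(c2ccccc2)C1`. At this end of the path, the reaction energy in electronic energy between the separate, relaxed molecules of the two sides at ωB97M-V/def2-TZVP//B3LYP-D3(BJ)/def2-SVP in the gas phase for the nitro member, -39.4 kcal/mol, is lower than that for the methyl member, -38.1 kcal/mol. Last, the barrier in electronic energy above the separated molecules at B3LYP-D3(BJ)/def2-SVP in the gas phase for the methyl member, 5.4 kcal/mol, is higher than that for the nitro member, -3.2 kcal/mol.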